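`CC[CH-:4][N+:7](C)(C)[CH2:2][CH3:3]`

Start with what sits at the reacting atoms: N7 carries the positive charge, two methyl groups, an ethyl group made of C2 and C3, and the carbon C4, while C4 carries the negative charge, one hydrogen and an ethyl group of its own: `CC[CH-:4][N+:7](C)(C)[CH2:2][CH3:3]>>CC[CH2:4][N:7](C)C.[CH2:2]=[CH2:3]`. The step drawn here, read from left to right, is an alpha',beta elimination of a free ammonium ylide over five centres, the ylide carbon taking the beta hydrogen, giving an alkene and a tertiary amine. C3 is the methyl end of the ethyl group on N7, and H3 is one of its three hydrogens. H3 passes from C3 to C4: H3-C3 breaks and H3-C4 forms. In the same step, C2-N7 breaks, which takes the ethyl group off the nitrogen. C3-C2 rises to a double bond. Those two carbons leave as ethene, `[CH2:2]=[CH2:3]`. The other product, `CC[CH2:4][N:7](C)C`, has no charge on N7, and C4 in it is a methylene group holding H3. The barriers told here are electronic energies, all at B3LYP-D3(BJ)/def2-SVP; no structure was relaxed in a solvent model: each such model acts on the gas-phase geometries as they are; a barrier is counted from the reactant at its lowest located minimum. This step's barrier is 11.4 kcal/mol in a conductor-like polarizable continuum model of acetonitrile and 13.0 kcal/mol in the SMD (solvation model based on density) continuum model of acetonitrile; that makes a shift of +1.6 kcal/mol. Looking at all 35 counted steps of this class, the shift of the barrier has +1.5 kcal/mol as its median and +1.0 kcal/mol to +1.7 kcal/mol as the span of eight in ten; this step, itself counted, lies within that span. Turning to a further step of this class, the barrier in the conductor-like model of acetonitrile plus 1.5 kcal/mol serves as the estimate of the one in the SMD model of acetonitrile; the margin on that is 0.5 kcal/mol, the farthest that the span runs from its median; no error of a continuum model is in that margin, only the spread of the shift. Taking this step as the case, 11.4 kcal/mol plus 1.5 kcal/mol is 12.9 kcal/mol; the barrier computed in the SMD model of acetonitrile is 13.0 kcal/mol; the two lie 0.1 kcal/mol apart, inside the margin; the barrier in the conductor-like model of acetonitrile, left as it is, lies 1.6 kcal/mol from the value computed in the SMD model of acetonitrile.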